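I read the drawing and nothing else for now. The methylsulfonyl member is `C[C@]1(S(C)(=O)=O)C[C@H:8]2[CH:7]=[N:2][C@@H:9]1[N:3]=[N:1]2`. C9 carries N2 and N3, and beside it stands a ring carbon with a methyl group and a methylsulfonyl group. C8 carries N1 and C7, and its third heavy neighbour is a ring methylene. Three bridges of two atoms each join C8 and C9: N1 and N3, C7 and N2, the methylene and the substituted carbon.

The reaction as drawn is `C[C@]1(S(C)(=O)=O)C[C@H:8]2[CH:7]=[N:2][C@@H:9]1[N:3]=[N:1]2>>C[C@]1(S(C)(=O)=O)C[CH:8]=[CH:7][N:2]=[CH:9]1.[N:1]#[N:3]`. C8-N1 breaks and N3-C9 breaks. Dinitrogen leaves. C8-C7 rises to a double bond, C9-N2 rises to a double bond, N1-N3 rises to a triple bond, and N2-C7 drops to a single bond.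

The other member is `CC1(C)C[C@@H:8]2[CH:7]=[N:2][C@H:9]1[N:3]=[N:1]2`. I fix the one change now. Where the first member has its methylsulfonyl group, this one has a second methyl group. That carbon stands next to C9, and it keeps all its bonds in the step as drawn.

What would this change do? The forecaster reasoned that any effect must pass through the bond to C9 and through the shape of the ring. The forecaster expected C9 to carry partly negative charge, with N2 able to share electrons with it. It expected the methylsulfonyl group to stabilize such a transition state by withdrawing through the bonds, while a second methyl group would offer weak donation working the other way. It also expected some help for the sulfonyl case as the ring flattened toward its product shape. The forecaster concluded that the methylsulfonyl member would have the lower barrier, and it guessed the size of the gap as well.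

What follows is electronic energy at ωB97M-V/def2-TZVP on geometries from B3LYP-D3(BJ)/def2-SVP in the gas phase wherever nothing else is named, with each barrier counted from the reactant at its lowest located minimum. The blind forecast that the methylsulfonyl member would have the lower barrier holds: the barrier in electronic energy above the reactant at its lowest located minimum at ωB97M-V/def2-TZVP//B3LYP-D3(BJ)/def2-SVP in the gas phase for the methylsulfonyl member, 9.5 kcal/mol, is lower than that for the methyl member, 10.8 kcal/mol. On the size of that gap, the blind forecast of 1.5 kcal/mol for the gap by which the methylsulfonyl member would lie below the other, both barriers taken in electronic energy above the reactant at its lowest located minimum at ωB97M-V/def2-TZVP//B3LYP-D3(BJ)/def2-SVP in the gas phase, came out 0.2 kcal/mol too large, which counts as a hit. In the calculation, the barrier in electronic energy above the reactant at its lowest located minimum at ωB97M-V/def2-TZVP//B3LYP-D3(BJ)/def2-SVP in the gas phase of the methylsulfonyl member lies 1.3 kcal/mol below that of the methyl member.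

I write that down and go to the saddle points. The changed carbon is bonded to C9. The bond to ask about now is N3-C9. By bond order is meant the Wiberg bond order in the IAO basis, at B3LYP-D3(BJ)/def2-SVP. The two members are about the same in the N3-C9 distance, the share of its change in bond order that C8-N1 has made and the share of its change in bond order that N3-C9 has made, all at the transition state.

I accept that and take the other breaking bond, the one across the ring system at C8. C8-N1 at the transition state of the methyl member, 1.87 Å, is longer than that bond at the transition state of the methylsulfonyl member, 1.83 Å.

Now I stay inside each member and set its two breaking bonds side by side. N3-C9 at the transition state of the methylsulfonyl member, 1.79 Å, is shorter than C8-N1, 1.83 Å, and at the transition state of the methylsulfonyl member, C8-N1 and N3-C9 are about equally far along. I do the same for the other member. N3-C9 at the transition state of the methyl member, 1.78 Å, is shorter than C8-N1, 1.87 Å.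

Where on the path do these saddle points stand? The transition state is early in both members.

Where does the step end? I compare the two ends with dinitrogen gone and the ring relaxed. The reaction energy in electronic energy between the separate, relaxed molecules of the two sides at ωB97M-V/def2-TZVP//B3LYP-D3(BJ)/def2-SVP in the gas phase for the methylsulfonyl member, -35.7 kcal/mol, is lower than that for the methyl member, -33.8 kcal/mol.

I look at the barriers again, and the barrier in electronic energy above the reactant at its lowest located minimum at B3LYP-D3(BJ)/def2-SVP in the gas phase for the methyl member, 7.5 kcal/mol, and that for the methylsulfonyl member, 6.9 kcal/mol, are about the same.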